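`COC(=O)C[N+:3](=[CH2:2])[O-:4].FC(F)(F)C[C:8]#[CH:7]`

Five atoms make up the ring in which the bonds change: C2, N3 and O4 from one reactant, C7 and C8 from the other. The reaction as drawn is `COC(=O)C[N+:3](=[CH2:2])[O-:4].FC(F)(F)C[C:8]#[CH:7]>>COC(=O)C[N:3]1[CH2:2][C:8](CC(F)(F)F)=[CH:7][O:4]1`. As drawn, from left to right, this step is a 1,3-dipolar cycloaddition of a nitrone to an alkyne.

In `[CH2:2]=[N+:3]([O-:4])CC(=O)OC`, C2 is the methylene end of the nitrone, joined by a double bond to N3. Besides C2, N3 carries O4 and a chain that ends in the ester group. In `[CH:7]#[C:8]CC(F)(F)F`, C7 is the terminal carbon of the triple bond and bears one hydrogen, while C8 carries a methylene group with the trifluoromethyl group on it.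

Two bonds form, C2-C8 and O4-C7, and together they close the ring. In the drawing O4 remains attached to N3, so the new ring runs from N3 through C2, C8 and C7 to O4 and back to N3. C2-N3 drops to a single bond. C8-C7 is drawn triple on the left of the arrow and double on the right, now as a ring bond. Both side chains lie outside the ring, the ester chain on N3 and the fluorinated chain on C8.

Along the path the bonds change in one stage. Two conventions apply to everything below. The level here is B3LYP-D3(BJ)/def2-SVP in the gas phase and the kind of energy electronic energy, save where another is named; a barrier is measured from the complex of the two partners. By bond order is meant the Wiberg bond order in the IAO basis, by charge the IAO charge.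

How do the atoms of the two new bonds, C2 with C8 and O4 with C7, stand near the opening of the stretch? Once 2% of the stretch of the path in which the bonds change lies behind, the electronic energy at B3LYP-D3(BJ)/def2-SVP in the gas phase has come to 6.2 kcal/mol above the complex of the two partners; C2-C8 measures 2.72 Å (bond order 0.06), O4-C7 measures 2.49 Å (0.07).

Where on this stretch does the transition state lie? The transition state is reached at 42% of the stretch of the path in which the bonds change.

How high is the barrier? The calculation gives a 13.2 kcal/mol barrier at B3LYP-D3(BJ)/def2-SVP in the gas phase, in electronic energy, above the complex of the two partners. Beside it stands a 16.4 kcal/mol barrier at ωB97M-V/def2-TZVP//B3LYP-D3(BJ)/def2-SVP in the gas phase, in electronic energy, above the complex of the two partners.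

How far have the two forming bonds come at that saddle point? Early or late is judged here by the bond orders: on average the two forming bonds have come 30% of their way at the transition state (early under 40%, late over 60%), which makes it early; the place on the way, in per cent of the stretch, is a second measure.

C2-C8 and O4-C7 are again the bonds to read, now close to the far side of the stretch. Once 99% of the stretch of the path in which the bonds change lies behind, the electronic energy at B3LYP-D3(BJ)/def2-SVP in the gas phase has come to 34.6 kcal/mol below the complex of the two partners; C2-C8 measures 1.58 Å (bond order 0.95), O4-C7 measures 1.45 Å (0.99).

The point at 99% of that stretch is not the path's end: its energy stands 11.2 kcal/mol above the minimum at the product end of the path. The step has a -45.8 kcal/mol reaction energy at B3LYP-D3(BJ)/def2-SVP in the gas phase, in electronic energy, between the minima at the two ends of the path.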